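`[Rh+2:3]<-1<-2<-3<-4([O:1]C(=[O:4])C(C)(C)C)(<-[c]5([c]1(C)[c]2([c-]4([c]35C)C)C)C)<-[n:2]1ccncc1-c1ssc([cH:6]1)=S`

The pyrazine ring, the ring with two sulfurs joined to it, the thione on that ring and the tertiary butyl group all come through this step intact, and N2 stays on Rh3 throughout. Here is the step for your file.

`[Rh+2:3]<-1<-2<-3<-4([O:1]C(=[O:4])C(C)(C)C)(<-[c]5([c]1(C)[c]2([c-]4([c]35C)C)C)C)<-[n:2]1ccncc1-c1ssc([cH:6]1)=S>>[Rh+2:3]<-1<-2<-3<-45(<-[n:2]6c(cncc6)-c6ssc([c:6]65)=S)(<-[O:1]=C([OH:4])C(C)(C)C)<-[c]5(C)[c]1([c]2(C)[c]4([c-]53C)C)C`

The origin of structures and energies is the neural network potential OrbMol v2. Arrows mark ligand atoms that lend electrons to the metal, and neighbouring carbons with arrows are held side-on as one unit. At the start Rh3 holds pentamethylcyclopentadienyl and pivalate. Though it is not drawn, at the start C6 is in contact with Rh3. In the drawing Rh3-C6 and H6-O4 form while C6-H6 breaks. The step is a carbon-hydrogen cleavage at rhodium in which a bound carboxylate takes the hydrogen. The whole carries a single positive charge overall, with no counterion. The start is the form with one carboxylate arm free, and the cost of reaching it from the chelate is left out. This is a single step of the cycle, from a complex taken as formed. On the end side of the drawing there is a new five-membered ring through Rh3, N2, two carbons and C6, and the pivalic acid sits on the metal through its carbonyl oxygen O1.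

The forecaster had the drawing, the type of step and a note on the start, and no number. It took the metal for a cationic rhodium centre fed by the electron-rich ring, with N2 anchoring the substrate and O4 left free as an internal base. With C6 already touching Rh3, it reasoned that much of the cost of bringing the carbon-hydrogen bond to the metal had been paid, and it looked for a modest climb from a pre-activated, side-on complex. It weighed the acidifying pull of the positive metal on H6, the basic O4 of an alkyl carboxylate and the electron-rich, polarisable C6 beside the sulfur-bearing carbons against the crowded ring and the strain of closing a five-membered metallacycle. At the transition state it pictured the metal-carbon bond already almost made and the proton in flight between C6 and O4. For the end it pictured a strong rhodium-carbon bond, with the neutral acid kept on the metal through O1. It counted a carbon-hydrogen bond and a carboxylate-metal bond traded for a metal-carbon bond and an oxygen-hydrogen bond, and judged the balance even to a little downhill.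

Now the calculation, taken in the order I read it. OrbMol v2 aims to copy ωB97M-V/def2-TZVPD, and a small network taught at that level on like steps corrected its electronic energies. The electronic energies hold no zero-point energy, while a hydrogen moves in this step. Energies are gas-phase electronic energy, counted from the first minimum. The path opens with a climb of 4.0 kcal/mol to the saddle point. One starting conformer underlies the barrier. The guess for the barrier, 11.0 kcal/mol, was 7.0 kcal/mol too high. The second minimum sits 16.1 kcal/mol below the first. That leaves an activation barrier of 20.1 kcal/mol for the way back. The guess for end minus start, -3.0 kcal/mol, ended up 13.1 kcal/mol too high.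

For the geometry, start with the new metal-carbon bond. Rh3-C6 is 2.54 Å at the start, 2.25 Å in the transition structure and 2.05 Å at the end. On Rh3-C6 at the transition state the forecaster gave 2.19 Å, which is 0.06 Å too short. Then follow the travelling hydrogen. C6-H6 is 1.09 Å at the start and 1.28 Å at the saddle point. The guess of 1.36 Å for C6-H6 in the transition structure was 0.08 Å too long. H6-O4 is 1.35 Å in the transition structure and 1.00 Å at the end. The angle C6-H6-O4 is 171° in the transition structure. Last, look at how the atoms around the metal sit. Rh3-O1 runs from 2.04 Å at the start to 2.08 Å in the transition structure and to 2.13 Å at the end. At the transition state the angle O1-Rh3-C6 comes to 97°. The angle N2-Rh3-C6 runs from 76° at the saddle to 78° at the end.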